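`CC(C)(O)[CH2:6][CH2:7][C:3](C)=O`

Begin with the ring of four atoms in which the bonds change at the saddle point of this step: C3, H6, C6 and C7. You can take the step straight from its structures: `CC(C)(O)[CH2:6][CH2:7][C:3](C)=O>>C[CH:3]=O.CC(C)(O)[CH:6]=[CH2:7]`.

What do you see in the reactant, `C[C:3](=O)[CH2:7][CH2:6]C(C)(C)O`? An open chain. C3 is the carbonyl carbon, and it carries a methyl group and C7. C7 is joined to C6, and C6 is joined to the carbon that bears the hydroxyl group and two methyl groups. What has to happen to reach `C[CH:3]=O` and `[CH2:7]=[CH:6]C(C)(C)O`? H6 leaves C6 for C3. So C3-H6 forms, C6-H6 breaks, C7-C3 breaks, and C6-C7 rises to a double bond. One molecule becomes two.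

Where was this saddle point found? It was optimised, like the minima on both sides, at B3LYP-D3(BJ)/def2-SVP, and that is the geometry's own level. The other three levels, B3LYP/def2-SVP, M06-2X/def2-TZVP and ωB97M-V/def2-TZVP, are single points on those geometries. So you have two questions to carry along. How far does the barrier differ from level to level? And how high is it at each one?

One convention comes in here: what follows is electronic energy at B3LYP-D3(BJ)/def2-SVP in the gas phase wherever nothing else is named, with each barrier counted from the minimum at the reactant end of the path.

Take the shifts to begin with. What does the dispersion term do to this barrier? At B3LYP-D3(BJ)/def2-SVP, in electronic energy, the D3(BJ) dispersion term moves the barrier, counted from the minimum at the reactant end of the path, by 0.5 kcal/mol, which counts as about the same. Now take the next of the single points, and set against B3LYP-D3(BJ)/def2-SVP, M06-2X/def2-TZVP//B3LYP-D3(BJ)/def2-SVP raises the barrier, counted from the minimum at the reactant end of the path, by 1.4 kcal/mol, both in electronic energy in the gas phase. And the remaining single point? Set against B3LYP-D3(BJ)/def2-SVP, ωB97M-V/def2-TZVP//B3LYP-D3(BJ)/def2-SVP raises the barrier, counted from the minimum at the reactant end of the path, by 2.2 kcal/mol, both in electronic energy in the gas phase.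

With those shifts in your notes, what are the barriers themselves? On the geometries optimised at B3LYP-D3(BJ)/def2-SVP, the saddle point's and those of the minima on both sides, the barrier in electronic energy above the minimum at the reactant end of the path in the gas phase comes to 80.2 kcal/mol at B3LYP-D3(BJ)/def2-SVP, 79.7 kcal/mol at B3LYP/def2-SVP, 81.6 kcal/mol at M06-2X/def2-TZVP and 82.4 kcal/mol at ωB97M-V/def2-TZVP.

Now look at the two ends of the path. How far apart are the minima at each level? Your first entry, for the geometry's own level, is a reaction energy of 26.5 kcal/mol in electronic energy between the minima at the two ends of the path at B3LYP-D3(BJ)/def2-SVP in the gas phase. Beside it you write a reaction energy of 24.1 kcal/mol in electronic energy between the minima at the two ends of the path at B3LYP/def2-SVP//B3LYP-D3(BJ)/def2-SVP in the gas phase. For the two remaining single points you have a reaction energy of 27.6 kcal/mol in electronic energy between the minima at the two ends of the path at M06-2X/def2-TZVP//B3LYP-D3(BJ)/def2-SVP in the gas phase and a reaction energy of 27.6 kcal/mol in electronic energy between the minima at the two ends of the path at ωB97M-V/def2-TZVP//B3LYP-D3(BJ)/def2-SVP in the gas phase.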